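How far has the ring closure come at the top of this step, and what does that top cost?

The step as drawn is `N#CC[C:4]#[N+:9][S-:3].C/[CH:8]=[N:1]/c1ccc([N+](=O)[O-])cc1>>C[C@@H:8]1[C:4](CC#N)=[N:9][S:3][N:1]1c1ccc([N+](=O)[O-])cc1`.

The step drawn here, read from left to right, is a 1,3-dipolar cycloaddition of a nitrile sulfide to an imine. This way round is one of two ways in which these two partners could add; calculation alone does not settle which way such partners take in an experiment.

Partner A is `N#CC[C:4]#[N+:9][S-:3]`, which bears S3, C4 and N9, and partner B is `C/[CH:8]=[N:1]/c1ccc([N+](=O)[O-])cc1`, which bears N1 and C8. Partner A carries a formal positive charge on N9 and a formal negative charge on S3. The product holds a five-membered ring. Two bonds form to make it, C4-C8 and S3-N1. C8-N1 drops to a single bond, and C4-N9 is drawn triple on the left and double on the right. C4 bears a methylene carrying a cyano group, C8 a methyl group, and N1 a phenyl ring with a nitro group.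

What has to be known? How long are the new bonds at the saddle point, how far has each come, and which partner gives electrons?

The optimised structure has lengths of 2.05 Å for C4-C8 and 2.70 Å for S3-N1 at the transition state. Against that, the closed ring has C4-C8 at 1.52 Å at the product end of the path and S3-N1 at 1.76 Å.

Lengths alone leave the progress of each bond open, and bond orders are needed. The charges are IAO charges and the bond orders are of Wiberg's kind, in the IAO basis, at B3LYP-D3(BJ)/def2-SVP. In the calculation, C4-C8 has covered 41% of the way to its product bond order at the transition state, and S3-N1 has covered 28% of the way to its product bond order. The two drawn multiple bonds show a bond order of 2.06 for C4-N9 and a bond order of 1.51 for C8-N1.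

Where, then, does this point lie between the two ends? The two forming bonds have made 34% of their change in bond order on average, and this is an early transition state. Does anything stand between the ends of the path? The path has a single stage.

Now the direction of electron flow. Partner A has given up 0.08 e of charge at the transition state, and partner B has taken up 0.08 e of charge at the transition state. Which pairing of frontier orbitals has the narrower gap? The gap from the HOMO of partner B to the LUMO of partner A at B3LYP-D3(BJ)/def2-SVP, 5.8 eV, is larger than the gap from the HOMO of partner A to the LUMO of partner B at B3LYP-D3(BJ)/def2-SVP, 3.9 eV.

Only now the height. Unless the sentence names something else, read every energy as free energy (harmonic, 1 M) at ωB97M-V/def2-TZVP on geometries from B3LYP-D3(BJ)/def2-SVP in the gas phase and every barrier as measured from the separated molecules. The climb comes out as a 25.4 kcal/mol barrier above the separated molecules, in free energy (harmonic, 1 M) at ωB97M-V/def2-TZVP//B3LYP-D3(BJ)/def2-SVP in the gas phase.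

What does it cost, in electronic energy, to bend each partner into shape? The electronic distortion energy of partner A at B3LYP-D3(BJ)/def2-SVP in the gas phase, 18.2 kcal/mol, is larger than that of partner B, 8.8 kcal/mol. The partners then meet, and the 18.2 kcal/mol of electronic energy to distort partner A, the 8.8 kcal/mol of electronic energy to distort partner B and the electronic interaction energy of -19.3 kcal/mol between them add up to the barrier of 7.7 kcal/mol in electronic energy above the separated molecules at B3LYP-D3(BJ)/def2-SVP in the gas phase.

Where does the step end? Its far side stands at a -24.9 kcal/mol reaction energy between the separate, relaxed molecules of the two sides, in free energy (harmonic, 1 M) at ωB97M-V/def2-TZVP//B3LYP-D3(BJ)/def2-SVP in the gas phase.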